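Which number is "the barrier" of the step `c1(Nc2n[nH]c3cc(c[n:7]c23)F)cc2c(onc2C)cc1.[CH3:1][Cl:3]>>c1c(cc2c(noc2c1)C)Nc1n[nH]c2c1[n+:7]([CH3:1])cc(F)c2.[Cl-:3]`?

N7 is bonded to two ring carbons. One of them bears hydrogen, and the next carbon along carries the fluorine. The other is a fusion carbon shared with the neighbouring ring, and the ring carbon beside it carries the bridging amine nitrogen. C1 is a methyl carbon with Cl3 as its only other substituent. What happens here is a halide displacement at carbon by a pyridine-type ring nitrogen. Between the reactants and the products, N7-C1 forms and C1-Cl3 breaks. In the product N7 bears a formal positive charge, and Cl3 stands apart as chloride.

Three questions are open. How high is the saddle point? What becomes of that height when the kind of energy changes? What becomes of it when the zero of the count changes?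

For the height, numbers mean gas-phase electronic energy, measured from the separated molecules, unless noted. Behind energies and geometries stands OrbMol v2, a neural network potential. The bare electronic energy gives the step a barrier that comes to 34.1 kcal/mol in electronic energy above the separate molecules. The path was followed from a single starting conformer.

Now the kind of energy. The treatment of low modes after Grimme gives each vibration an entropy between that of a harmonic oscillator and that of a free rotor, the softer vibrations lying closer to the rotor, while zero-point energy and enthalpy stay harmonic. In free energy (298 K, 1 atm, low modes treated after Grimme), the barrier counted from the separated molecules lies 12.9 kcal/mol higher than in electronic energy. The step then has a barrier that comes to 47.0 kcal/mol in free energy above the separated molecules.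

Now the zero of the count. The two partners also form a minimum of their own. Taken from there, the electronic energy gives the step a barrier that comes to 38.8 kcal/mol in electronic energy above the complex of both partners. The electronic barrier is 4.7 kcal/mol higher from the two partners' complex than from the separated molecules. The same choice in free energy gives the step a barrier that comes to 41.2 kcal/mol in free energy above the partners' complex. The potential was built to copy ωB97M-V with def2-TZVPD.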